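Question: which bonds form and which are lost in the step from `CC(=O)[N-:6]/[N+:9](C)=[N:7]/C` and `CO[CH:5]=[CH2:1]` to `CO[C@@H:5]1[N:6](C(C)=O)[N:9](C)[N:7](C)[CH2:1]1`, and what does the step's reaction energy come to? On the left, an acetyl group sits on N6, which carries the formal negative charge, and a methyl group sits on each of N9 and N7; N9 carries the formal positive charge and is joined to N6 by a single bond and to N7 by a double bond. In the alkene, a methoxy group sits on C5, and C1 is an unsubstituted methylene end. As drawn, from left to right, this step is a 1,3-dipolar cycloaddition of an azimine to an alkene. Two bonds form: N7-C1 joins the methyl-bearing end of the nitrogen chain to the methylene end of the alkene, and N6-C5 joins the acetyl-bearing end of the chain to the methoxy-bearing carbon. N7-N9 drops to a single bond, and C1-C5 drops to a single bond. Both formal charges are gone on the product side, where one neutral molecule stands. That molecule is a saturated five-membered ring of C1, C5, N6, N9 and N7, with its three nitrogens in a row. C5 is drawn as a stereocentre with one configuration. Everything here is at B3LYP-D3(BJ)/def2-SVP in the gas phase, the geometries and harmonic frequencies too; the two reaction energies told here are taken between the separate, relaxed molecules of the two sides, as the product side's energy less the reactant side's; in this class two molecules become one. The correction of this step is +4.5 kcal/mol: its reaction energy is -50.4 kcal/mol in electronic energy and -45.9 kcal/mol with zero-point energy. Zero-point energy is what vibrations hold even at absolute zero; where two molecules join, part of their translation and rotation turns into new vibrations, which add to the product side's zero-point energy. Class aside, over 22,029 computed steps in which two molecules become one, none larger than 28 non-hydrogen atoms, the correction has a median of +4.5 kcal/mol, and four in five lie between +3.4 kcal/mol and +5.6 kcal/mol; where no class is known, add 4.5 kcal/mol to the electronic reaction energy and keep a margin of 1.1 kcal/mol. That count is mostly of cycloadditions, though, and a whole class of any kind can lie outside its margin. For the 232 steps counted in this class alone the correction has a median of +4.6 kcal/mol and spans +4.2 kcal/mol to +5.1 kcal/mol in four cases of five; this step lies inside that range. The class's rule gives a further step's reaction energy with zero-point energy as its electronic reaction energy plus 4.6 kcal/mol, give or take 0.5 kcal/mol (how far that range reaches from its median); such a margin covers the correction alone and says nothing of how accurate either reaction energy is. On this step the rule by the count of molecules gives -45.9 kcal/mol, which is the computed value to the tenth. The class's rule on this step: -50.4 kcal/mol plus 4.6 kcal/mol gives -45.8 kcal/mol, 0.1 kcal/mol from the computed -45.9 kcal/mol, inside the class's margin of 0.5 kcal/mol; here the coarser rule comes nearer.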